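`FC(F)(F)C[C:7](CC(F)(F)F)=[O+:3][O-:9].C[OH:8]>>C[O:8][C:7](CC(F)(F)F)(CC(F)(F)F)[O:3][OH:9]`

`C[C:7](C)=[O+:3][O-:9].C[OH:8]>>C[C:7](C)([O:3][OH:9])[O:8]C`

The pair shown is made of two reactions of a single class: from left to right as drawn, an addition of the O-H bond of a single water or alcohol molecule across a carbonyl oxide, computed in the gas phase each time.

One change separates the two structures: each of the two methyl groups on C7 of the hydrogen member has one hydrogen replaced by a trifluoromethyl group in the trifluoromethyl member. On the left-hand side of each reaction stand two molecules, a carbonyl oxide and methanol. In the carbonyl oxide, C7 is double-bonded to O3, which carries a positive formal charge, and O3 is bonded to O9, which carries a negative one. In methanol, O8 bears a methyl group and H8. On the right-hand side of each reaction stands one neutral molecule. C7-O8 forms, joining the methanol oxygen to the carbon of the carbonyl oxide. O9-H8 forms, placing the hydrogen on the end oxygen. O8-H8 breaks. C7-O3 drops to a single bond, and the two formal charges are gone. C7 now carries the methoxy oxygen O8 as well as O3, and the chain from C7 runs through O3 and O9 to H8. The trifluoromethyl member has two trifluoromethyl groups, on the left-hand side and on the right-hand side alike. Each one sits on a methylene carbon that is bonded directly to C7. That methylene carbon is the atom next to C7, and the trifluoromethyl group lies one atom beyond it.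

Reaction energies are ranked with their signs, the more negative being the lower, and not ranked at 1.0 kcal/mol or less apart; a reaction energy is, for both members, the difference between the separate, relaxed molecules of the two sides, left-hand side subtracted from right-hand side; the level B3LYP-D3(BJ)/def2-SVP and electronic energy are common to the four reaction energies; structures are not part of the comparison: reactants and products are the gas-phase ones in both media.

The reaction energies in the gas phase are -50.6 kcal/mol (the trifluoromethyl member) and -43.7 kcal/mol (the hydrogen member), so that the trifluoromethyl member lies 6.9 kcal/mol lower.

In a conductor-like polarizable continuum model of acetonitrile the reaction energy of the trifluoromethyl member is -44.5 kcal/mol and that of the hydrogen member -36.3 kcal/mol: the trifluoromethyl member is lower in reaction energy by 8.2 kcal/mol.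

Run the hydrogen member's reaction forwards and the trifluoromethyl member's backwards, on paper: the energy of that exchange is the hydrogen member's reaction energy less the trifluoromethyl member's.

As the medium changes, the trifluoromethyl member's reaction energy shifts by +6.1 kcal/mol, the hydrogen member's by +7.4 kcal/mol; the difference reads +6.9 kcal/mol in the gas phase and +8.2 kcal/mol in the conductor-like model of acetonitrile and so changes by 1.3 kcal/mol.

From 95 reactions of this class 132 pairs were formed and counted: by size, reaction energies shift by 6.8 kcal/mol in the median and differences change by 0.6 kcal/mol; eight in ten differences change by no more than 1.6 kcal/mol; 87 pairs can be ranked in the gas phase, and in the conductor-like model of acetonitrile the ranking is unchanged in 79, reversed in none and lost, as too close, in 8; this pair was itself counted.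

Given a further pair from this class, take the difference in the conductor-like model of acetonitrile to be its value in the gas phase: within 1.6 kcal/mol of that value eight times out of ten; the ranking is kept in 79 of 87 ranked pairs; single reaction energies are shifted at least twice as much, 6.8 kcal/mol against 0.6 kcal/mol in the median; the counts compare one setting with the other and give no verdict on the continuum model.

For this pair the rule is off by 1.3 kcal/mol, a miss within the 1.6 kcal/mol that covers eight pairs in ten; the trifluoromethyl member stays the lower member, in the gas phase and in the conductor-like model of acetonitrile.

How often such an estimate holds was counted on some computed cases of the class; for further cases it may hold less often.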